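`CC/[CH:5]=[N+:6](/C)[O-:8].N#CC[C:4]#[CH:9]>>CC[C@H:5]1[N:6](C)[O:8][CH:9]=[C:4]1CC#N`

`CC/[CH:5]=[N+:6](/C)[O-:8].FC(F)[C:4]#[CH:9]>>CC[C@@H:5]1[N:6](C)[O:8][CH:9]=[C:4]1C(F)F`

Taken from left to right as drawn, the one reaction is a 1,3-dipolar cycloaddition of a nitrone to an alkyne and so is the other.

One group is swapped between the two drawings: the cyanomethyl member carries a cyanomethyl group on C4, and the difluoromethyl member carries a difluoromethyl group on that carbon. The left-hand side of each reaction holds two molecules: one nitrone, with C5 double-bonded to N6 and O8 attached to N6, and one terminal alkyne, with C4 triple-bonded to C9. The right-hand side holds one molecule, a five-membered ring made up of C5, N6, O8, C9 and C4. In both members the right-hand side has two bonds that the left-hand side lacks: C5-C4 and O8-C9. No link between two atoms is gone. C5-N6 drops to a single bond, C4-C9 is a double bond on the right-hand side, and the formal charges on N6 and O8 are gone. The swapped group stands directly on C4 on both sides: on an alkyne carbon on the left, on a ring carbon on the right. In the cyanomethyl member, a methylene carbon stands between C4 and the cyano group. In the difluoromethyl member, the carbon on C4 bears both fluorines.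

The same structures, those optimised in the gas phase, are used in both media; lower means further towards the negative; at 1.0 kcal/mol or less apart, two reaction energies are too close to call; the level B3LYP-D3(BJ)/def2-SVP and electronic energy are common to the four reaction energies; right-hand side less left-hand side, taken between the separate, relaxed molecules of the two sides: that is either member's reaction energy.

Taken in the gas phase, the reaction energy is -51.8 kcal/mol in the cyanomethyl member's case and -56.3 kcal/mol in the difluoromethyl member's; the difference comes to 4.5 kcal/mol, and the lower value belongs to the difluoromethyl member.

The cyanomethyl member has a reaction energy of -49.0 kcal/mol in a conductor-like polarizable continuum model of toluene, the difluoromethyl member one of -53.7 kcal/mol: a difference of 4.7 kcal/mol, and the difluoromethyl member lies lower.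

Subtracting the cyanomethyl member's reaction energy from the difluoromethyl member's gives the energy of a formal exchange: the difluoromethyl member's reaction forwards, the cyanomethyl member's backwards.

On going from the gas phase to the conductor-like model of toluene the reaction energy of the cyanomethyl member shifts by +2.8 kcal/mol, the one of the difluoromethyl member by +2.6 kcal/mol; the difference between the two changes by 0.2 kcal/mol, from -4.5 kcal/mol to -4.7 kcal/mol.

For this class the count runs over 301 pairs, which draw on 307 reactions: one reaction energy shifts by 2.9 kcal/mol and a pair's difference by 0.2 kcal/mol (median sizes); in eight pairs out of ten the difference changes by 0.5 kcal/mol at most; a lower member can be named in the gas phase in 193 pairs: in the conductor-like model of toluene the same member is lower in 183, the other in none, and the call is too close in 10; that count includes this pair.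

On a further pair from this class, no correction is applied: the difference in the gas phase is taken over in the conductor-like model of toluene, and eight times out of ten that misses by 0.5 kcal/mol or less; the ranking is kept in 183 of 193 ranked pairs; the 0.2 kcal/mol of a difference compares with 2.9 kcal/mol for a reaction energy on its own: at least double; the 0.5 kcal/mol reflects how the differences scatter, not how accurate the continuum model is.

The rule, applied to this pair, misses by 0.2 kcal/mol, within the 0.5 kcal/mol allowed; and the difluoromethyl member keeps the lower reaction energy from the gas phase to the conductor-like model of toluene.

How often such an estimate holds was counted on some computed cases of the class; for further cases it may hold less often.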